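`[Pd:3]([Cl:5])(<-[P:1](c1ccccc1)(c1ccccc1)c1ccccc1)[CH2:6][CH2:4]c1cccc(c1C(=O)OCN1C(=O)C2CCCC=2S1(=O)=O)Cl`

Next to the metal I look first at the alkyl chain: C6 is bonded to Pd3, and C4 carries the aryl ring. The step reads `[Pd:3]([Cl:5])(<-[P:1](c1ccccc1)(c1ccccc1)c1ccccc1)[CH2:6][CH2:4]c1cccc(c1C(=O)OCN1C(=O)C2CCCC=2S1(=O)=O)Cl>>[PdH:3]<-1([Cl:5])(<-[CH:4](c2cccc(c2C(=O)OCN2C(=O)C3CCCC=3S2(=O)=O)Cl)=[CH2:6]1)<-[P:1](c1ccccc1)(c1ccccc1)c1ccccc1`. In kind, the step is a beta-hydride elimination at palladium. In the starting complex Pd3 holds triphenylphosphine and chloride. I read the aryl ring next. An ester stands ortho to the position where C4 attaches, and a chlorine meta, just beyond the ester. The ester oxygen leads through a methylene to the nitrogen of a five-membered ring, which holds a carbonyl and a sulfonyl and is fused to another five-membered ring of carbons. The source of structures and energies is the neural network potential OrbMol v2. In the drawing Pd3-H4 forms while C4-H4 breaks; C4 joins Pd3 as part of the bound alkene. The drawing omits it, but at the start H4 and C4 are already held by Pd3, an agostic contact. This is a single step of the cycle, from a complex treated as already formed. On Pd3, C6 lies opposite P1 at the start and the former H4 opposite Cl5 at the end, and no rearranged form was computed.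

The forecaster saw the drawing, the type of step and a note on the start, and no number. It reasoned that H4 and C4 already touched Pd3, that no ligand had to leave, and that only a short slide of H4 onto the metal remained, so the barrier had to be small. It judged that C6 opposite P1 set strong donors across from each other and strained the start, while the hydride opposite the weak donor chloride and the alkene opposite P1 offset much of the usual cost of the exchange of bonds. It noted that C4 was benzylic, which weakened its bond to H4, but held that the chlorine and the bulky ester twisted the ring out of the alkene plane and limited the conjugation gained; it was mistaken about the chlorine, which is meta to the position where C4 attaches, with only the ester ortho. It took the long ester arm for a spectator, with mild crowding near the metal. It settled on a small barrier and a slightly uphill step, with a fairly late saddle that had Pd3-H4 near a true hydride length and C4-H4 well stretched.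

Now I turn to the calculation. OrbMol v2 was fitted to ωB97M-V/def2-TZVPD, and a small network taught at that level on similar steps corrected its electronic energies. I take the energies first. Gas-phase electronic energy is meant, measured from the starting form. The calculation finds a saddle point 1.8 kcal/mol above the start. The barrier is that of a single starting conformer. For the barrier the guess stood at 4.5 kcal/mol, 2.7 kcal/mol too high. The end lies 3.1 kcal/mol below the start. The guess for end minus start, 1.5 kcal/mol, ended up 4.6 kcal/mol too high. One barrier of the step, forward or back, is near the error of the method. Zero-point energy is left out of the electronic energies, and a hydrogen moves in this step.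

How far has H4 travelled at the top? C4-H4 is 1.18 Å at the outset and 1.63 Å at the top. On C4-H4 in the transition state the forecaster gave 1.45 Å, which is 0.18 Å too short. At the top Pd3-H4 is 1.57 Å, at the finish 1.53 Å. The guess of 1.62 Å for Pd3-H4 at the saddle came out 0.05 Å too long. What do the carbons do meanwhile? Pd3-C4 is 2.34 Å at the outset and 2.26 Å at the top. Pd3-C6 measures 2.12 Å at the top, against 2.00 Å at the outset and 2.33 Å at the finish. At the top C6-C4 stands at 1.41 Å; it is 1.49 Å at the outset and 1.35 Å at the finish. I check the remaining ligands. Pd3-P1 measures 2.33 Å at the top, against 2.39 Å at the outset and 2.25 Å at the finish. At the outset Pd3-Cl5 is 2.33 Å, at the top 2.38 Å, at the finish 2.42 Å. Last, I follow the hydrogen's angle. The angle C4-H4-Pd3 moves from 90° at the top to 69° at the finish.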